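What sits on the reacting atoms? The step as drawn is `CN1CC[C@@H]([C@H]2[C@H]([OH:6])C(C)(Oc3c2cc(C#N)cc3)C)C1=O.Cn1c[n+:5](cc1)[C:8](C)=O.C[C:3](=O)[O-:7]>>[C@H]1([C@H]2[C@H]([O:6][C:8](C)=O)C(C)(C)Oc3c2cc(cc3)C#N)C(=O)N(C)CC1.O=[C:3](C)[OH:7].Cn1cc[n:5]c1`. In the substrate, O6 is a hydroxyl oxygen carrying H6. Its carbon is bonded to both the carbon with two methyl groups and the ring carbon that bears the lactam. In the acetyl methylimidazolium, C8 is the acetyl carbonyl carbon, bonded to N5 of the positively charged ring. In the acetate, O7 carries the negative charge and is bonded to C3. What must change? O6-C8 and H6-O7 form, while C8-N5 and O6-H6 break. What happens here is an acyl transfer from an acyl imidazolium ion to an alcohol, with a carboxylate taking the proton.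

What may one expect before any calculation? The forecaster was shown the structures, the changing bonds, the method and the questions, but no number. The forecaster expected a tight ion pair in the reactants. It reasoned that part of this binding would be lost at the saddle point. It judged the acyl donor very reactive. It thought the groups flanking O6 would raise the barrier slightly. The forecaster reasoned that O6 should be substantially bonded to C8 at the saddle because alkoxide character would be unfavourable. It expected that distance to stay longer than a finished bond. The forecaster assumed that proton transfer would be coupled to O6-C8 bond formation. It expected H6 to be nearer O7 than O6 and shared by both.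

How far apart are the atoms at the transition state? The optimised structure shows lengths of 1.96 Å for O6-C8 and 1.17 Å for H6-O7 and 1.51 Å for C8-N5 and 1.25 Å for O6-H6 at the saddle point. What scale do these distances need? For the bonds that break, the calculation returns a C8-N5 length of 1.46 Å at the reactant end and O6-H6 at 1.00 Å at the reactant end. For the bonds that form, it has O6-C8 measuring 1.37 Å at the path's product end and H6-O7 at 0.98 Å in the path's last minimum. As for the oxygen and the acetyl carbon, the blind guess of 1.70 Å for O6-C8 in the transition state proved 0.26 Å too short. The guess of 1.15 Å for H6-O7 proved 0.02 Å too short.

Do distances alone tell how much bonding is present? The Wiberg bond orders are those of GFN2-xTB. The bonds that form carry O6-C8 with a bond order of 0.31 in the transition structure and H6-O7 with a bond order of 0.47. The bonds that break carry C8-N5 with a bond order of 0.83 and O6-H6 with a bond order of 0.35. What of the acetate itself? Its carboxylate group shows C3-O7 with a bond order of 1.29.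

How high is the climb? OrbMol v2 (a neural network potential) supplied both geometries and energies. The potential aims to copy ωB97M-V with def2-TZVPD. Electronic energies were corrected by a small network trained on similar steps at the potential's target DFT level. Numbers mean gas-phase electronic energy, measured from the starting minimum; in that minimum the molecules lie together as a single complex. The step requires a barrier that comes to 9.3 kcal/mol. The blind forecast of 11.0 kcal/mol for the barrier was 1.7 kcal/mol too high. And where do the products lie? Next comes a -12.7 kcal/mol reaction energy between the two end minima, the products lying together as one complex. One conformer and arrangement of the partners was followed, and a lower one may exist. Zero-point energy is left out of the electronic energies, while a hydrogen moves in this step. At the end of this path the imidazole has left the carbon; a shallow tetrahedral adduct on the way is not ruled out at the reference level.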